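`FC(F)(F)[C:5]#[N+:6][O-:3].CCN(C)[C:4]#[N:8]`

Take the ring of five atoms in which the bonds change, O3, N6, C5, N8 and C4, in the step `FC(F)(F)[C:5]#[N+:6][O-:3].CCN(C)[C:4]#[N:8]>>CCN(C)[c:4]1[o:3][n:6][c:5](C(F)(F)F)[n:8]1`. The step drawn here, read from left to right, is a 1,3-dipolar cycloaddition of a nitrile oxide to a nitrile. Look at what you have on each side of the arrow. In the first molecule, C5 carries the trifluoromethyl group and is joined to N6, and N6 carries O3; N6 bears the formal positive charge and O3 the negative one. In the second molecule, C4 carries the nitrogen with its ethyl and methyl groups and is joined to N8. Two bonds must form: C5-N8 is one new bond and O3-C4 is the other. Neither starting molecule has a ring as drawn, and the product has a ring of five atoms.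

How high is the barrier of this step? And when someone quotes "the barrier", which number do you get: in which kind of energy, at which level, in which medium? Let's settle the terms. From here on, unless something else is named, an energy here is an electronic energy at ωB97M-V/def2-TZVP on geometries from B3LYP-D3(BJ)/def2-SVP in the gas phase, and a barrier is counted from the separated molecules. On that footing, the step has a barrier of 10.9 kcal/mol in electronic energy above the separated molecules at ωB97M-V/def2-TZVP//B3LYP-D3(BJ)/def2-SVP in the gas phase.

Is that the one number you can quote? Walk from one kind of energy to the next. Zero-point energy comes up first: the step has a barrier of 11.3 kcal/mol in electronic energy with zero-point energy above the separated molecules at ωB97M-V/def2-TZVP//B3LYP-D3(BJ)/def2-SVP in the gas phase. Then enthalpy: you read a barrier of 11.1 kcal/mol in enthalpy above the separated molecules at ωB97M-V/def2-TZVP//B3LYP-D3(BJ)/def2-SVP in the gas phase. Then free energy: the saddle point stands at a barrier of 23.1 kcal/mol in free energy (harmonic, 1 atm) above the separated molecules at ωB97M-V/def2-TZVP//B3LYP-D3(BJ)/def2-SVP in the gas phase.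

What about the soft vibrations? The treatment of low modes after Grimme places each vibration's entropy between that of a harmonic oscillator and that of a free rotor, closer to the rotor the softer the vibration, while zero-point energy and enthalpy stay harmonic. With that treatment, you read a barrier of 24.3 kcal/mol in free energy (low modes after Grimme, 1 atm) above the separated molecules at ωB97M-V/def2-TZVP//B3LYP-D3(BJ)/def2-SVP in the gas phase.

And the standard state? The harmonic treatment now gives a barrier of 21.2 kcal/mol in free energy (harmonic, 1 M) above the separated molecules at ωB97M-V/def2-TZVP//B3LYP-D3(BJ)/def2-SVP in the gas phase. The treatment after Grimme gives a barrier of 22.4 kcal/mol in free energy (low modes after Grimme, 1 M) above the separated molecules at ωB97M-V/def2-TZVP//B3LYP-D3(BJ)/def2-SVP in the gas phase.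

Now return to electronic energy and change the level. Keeping the structures of the saddle point and of the minima on both sides as B3LYP-D3(BJ)/def2-SVP gave them, the barrier in electronic energy above the separated molecules in the gas phase is 6.7 kcal/mol at B3LYP-D3(BJ)/def2-SVP, 10.1 kcal/mol at ωB97X-D/def2-SVP, 13.1 kcal/mol at ωB97X-D/def2-TZVP and 10.9 kcal/mol at ωB97M-V/def2-TZVP. What does that come to against the level that made the geometries? Going from B3LYP-D3(BJ)/def2-SVP to ωB97X-D/def2-SVP//B3LYP-D3(BJ)/def2-SVP, in electronic energy in the gas phase, raises the barrier, counted from the separated molecules, by 3.4 kcal/mol. Likewise, going from B3LYP-D3(BJ)/def2-SVP to ωB97X-D/def2-TZVP//B3LYP-D3(BJ)/def2-SVP, in electronic energy in the gas phase, raises the barrier, counted from the separated molecules, by 6.4 kcal/mol.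

Last, the medium. Take the first solvent: going from the gas phase to a conductor-like polarizable continuum model of acetonitrile at B3LYP-D3(BJ)/def2-SVP, in electronic energy, raises the barrier, counted from the separated molecules, by 3.6 kcal/mol, and going from the gas phase to the SMD (solvation model based on density) continuum model of acetonitrile at B3LYP-D3(BJ)/def2-SVP, in electronic energy, raises the barrier, counted from the separated molecules, by 3.4 kcal/mol. The second solvent comes next: going from the gas phase to a conductor-like polarizable continuum model of toluene at B3LYP-D3(BJ)/def2-SVP, in electronic energy, raises the barrier, counted from the separated molecules, by 1.9 kcal/mol, and going from the gas phase to the SMD (solvation model based on density) continuum model of toluene at B3LYP-D3(BJ)/def2-SVP, in electronic energy, raises the barrier, counted from the separated molecules, by 2.0 kcal/mol.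

Where does the step lead? The step has a -60.9 kcal/mol reaction energy in electronic energy between the minima at the two ends of the path at B3LYP-D3(BJ)/def2-SVP in the gas phase. The calculation also finds a -68.0 kcal/mol reaction energy in electronic energy between the minima at the two ends of the path at ωB97M-V/def2-TZVP//B3LYP-D3(BJ)/def2-SVP in the gas phase.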